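`CC(C)/[CH:5]=[S+:3]/[O-:6].C/[CH:7]=[CH:4]/C(F)(F)F>>CC(C)[C@H:5]1[S:3][O:6][C@H:4](C(F)(F)F)[C@H:7]1C`

`CC(C)/[CH:5]=[S+:3]/[O-:6].C/[CH:7]=[CH:4]/C>>CC(C)[C@@H:5]1[S:3][O:6][C@@H:4](C)[C@@H:7]1C`

Read from left to right, both reactions drawn here are of one class: each is a 1,3-dipolar cycloaddition of a sulfine (a thiocarbonyl oxide) to an alkene.

The single change between the two structures lies on C4 of the alkene: the trifluoromethyl member carries a trifluoromethyl group there, the methyl member a methyl group. Everything else in the two drawings is alike, except that the product rings are drawn with opposite handedness; the hand is arbitrary, as each reaction gives both enantiomers. The sulfine is the same molecule in both reactions. Its C5 is doubly bonded to S3 and also carries an isopropyl group and one hydrogen; S3 bears a formal positive charge, and O6, singly bonded to S3, a formal negative charge. In the alkene, C7 and C4 are joined by the double bond, and each bears one hydrogen; C7 also carries a methyl group. In each reaction two bonds form, C5-C7 and O6-C4, joining the two ends of the sulfine to the two alkene carbons. No bond is drawn as breaking: C5-S3 drops to a single bond, and C7-C4 drops to a single bond. The varied group stands directly on a reacting atom: C4 is one end of the new bond O6-C4. Each product is a neutral five-membered ring running S3, O6, C4, C7, C5 and back to S3, with no double bond in it; C5, C7 and C4 are drawn as stereocentres.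

A gap is called only where it is larger than 1.0 kcal/mol; the numbers compared are barriers at B3LYP-D3(BJ)/def2-SVP in the gas phase; one set of geometries, from B3LYP-D3(BJ)/def2-SVP, serves both kinds of energy, and the harmonic frequencies come from there too; the zero of both barriers is the separated molecules; the free energies are for 298.15 K, each molecule taken as an ideal gas at 1 atm; the free energy, unlike the electronic energy, counts that two separate molecules give up free motion to reach one saddle point.

The barriers in electronic energy are 9.6 kcal/mol for the trifluoromethyl member and 8.7 kcal/mol for the methyl member; with 0.9 kcal/mol between the two, the barriers are too close to call.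

The trifluoromethyl member comes to a barrier of 24.9 kcal/mol in free energy, the methyl member to one of 22.7 kcal/mol: the two lie 2.2 kcal/mol apart, and the methyl member has the lower barrier.

The trifluoromethyl member's barrier moves by +15.3 kcal/mol from electronic energy to free energy, the methyl member's by +14.0 kcal/mol; the methyl member's barrier less the trifluoromethyl member's makes a gap of -0.9 kcal/mol before the change and of -2.2 kcal/mol after, a move of 1.3 kcal/mol.

With 436 pairs of 356 reactions of this class counted, the median size of a barrier's move is 14.8 kcal/mol, that of a gap's move 0.4 kcal/mol; 0.8 kcal/mol or less holds for eight of ten gaps; among the 297 pairs with a called gap in electronic energy the order is the same in free energy for 245, the other way round for none and too close to call for 52; this pair is among those counted.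

With a further pair of the class in view, carry the gap over from electronic energy to free energy unchanged and allow 0.8 kcal/mol, which covers eight cases of ten; a single barrier is another matter: its median move, 14.8 kcal/mol, is at least twice the gap's, 0.4 kcal/mol; none of these numbers says how accurate the harmonic treatment is.

With 1.3 kcal/mol, the move of this pair's gap lies beyond the 0.8 kcal/mol that eight of ten keep; in electronic energy the two are too close to call; in free energy the methyl member has the lower barrier.

How often such an estimate holds was counted on some computed cases of the class; for further cases it may hold less often.

A basis as small as def2-SVP describes oxidised sulfur poorly. B3LYP-D3(BJ)/def2-SVP puts the electronic barriers too low: on the same geometries ωB97M-V/def2-TZVP gives 21.7 kcal/mol for the trifluoromethyl member and 19.7 kcal/mol for the methyl member. By those values the methyl member has the lower barrier.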